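What does it take to get from the left side to the right side of `[H]/N=C(/N)[CH:5]=[O:1].C=[C:7](C)[O:3]C>>[H]/N=C(/N)[CH:5]([O:1][C:7](=C)C)[O:3]C`, and how does the transition state look?

The forecaster thought at once of a cyclic exchange. The methoxy group would hop from one carbon to the other, and the aldehyde oxygen would take its place.

Let us read the structures carefully. Partner A is `[H]/N=C(/N)[CH:5]=[O:1]`, which bears O1 and C5, and partner B is `C=[C:7](C)[O:3]C`, which bears O3 and C7. In partner A, C5 carries a hydrogen and the amidine carbon and is double-bonded to O1. In partner B, C7 carries a methyl group, a methylene end through a double bond, and O3, which holds a second methyl group. Two bonds form, O3-C5 and C7-O1, while C7-O3 breaks and C5-O1 drops to a single bond. At the transition state the reacting atoms make a ring of four atoms. In the product, both oxygens sit on C5, and C7 keeps its double bond to the methylene end.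

The forecaster reasoned that a tight ring breaking a strong carbon-oxygen single bond should be costly. It reasoned that the groups on C7 would help a little, since they should stabilise partial positive charge as O3 departed. The forecaster argued that the amidine on C5 would donate into the carbonyl and make O1 more basic, which is mistaken, since an amidine attached through its carbon withdraws electrons. On the forecaster's premise, the donation should favour the attack of O1 on C7. The same supposed donation should make C5 a poorer acceptor for O3, and the forecaster judged that the two effects would largely cancel. The forecaster guessed a figure for the barrier on that reasoning. The forecaster assumed a moderately exothermic reaction, with one carbon-oxygen pi bond traded for a carbon-oxygen sigma bond. The transition state should therefore sit near the middle of the path, and the forecaster called it central. C7-O3 would be stretched, and C7-O1 would be a bit longer still.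

Now to the calculation. Energies are given in electronic energy at ωB97M-V/def2-TZVP//B3LYP-D3(BJ)/def2-SVP in the gas phase, unless something else is named, and a barrier is counted from the separated molecules. How high does the climb come out? On the geometries optimised at B3LYP-D3(BJ)/def2-SVP, the saddle point's and those of the minima on both sides, the barrier in electronic energy above the separated molecules in the gas phase comes to 54.4 kcal/mol at B3LYP-D3(BJ)/def2-SVP, 57.7 kcal/mol at M06-2X/def2-TZVP and 55.8 kcal/mol at ωB97M-V/def2-TZVP. The blind forecast of 36.0 kcal/mol for the barrier in electronic energy above the separated molecules at ωB97M-V/def2-TZVP//B3LYP-D3(BJ)/def2-SVP in the gas phase lies 19.8 kcal/mol under the calculated value.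

Now look at the two partners at the saddle point. The electronic distortion energy of partner B at B3LYP-D3(BJ)/def2-SVP in the gas phase, 53.1 kcal/mol, is larger than that of partner A, 21.5 kcal/mol. Once the two are brought into contact, the calculation finds an electronic interaction energy of -20.3 kcal/mol between the two distorted partners at the transition state at B3LYP-D3(BJ)/def2-SVP in the gas phase. Look next at the frontier orbitals. Partner B has the HOMO of partner B at -6.0 eV at B3LYP-D3(BJ)/def2-SVP, and partner A has the LUMO of partner A at -2.1 eV at B3LYP-D3(BJ)/def2-SVP. The gap from the HOMO of partner A to the LUMO of partner B at B3LYP-D3(BJ)/def2-SVP, 7.6 eV, is larger than the gap from the HOMO of partner B to the LUMO of partner A at B3LYP-D3(BJ)/def2-SVP, 3.9 eV.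

The next question is the geometry of the ring. Start with the bond that must go. The path opens with C7-O3 measuring 1.37 Å at the reactant end of the path, and the optimised saddle point has C7-O3 measuring 1.75 Å at the transition state. The forecast of 1.95 Å for C7-O3 is 0.20 Å longer than the calculated value.

The new partner of C7 comes next. Its journey ends with C7-O1 measuring 1.38 Å at the product end of the path, and the saddle point has C7-O1 measuring 1.90 Å at the transition state. The forecast of 2.05 Å for C7-O1 is 0.15 Å longer than the calculated value and counts as a hit.

Over at C5, the product end holds O3-C5 measuring 1.40 Å at the product end of the path, and the saddle point has O3-C5 measuring 1.53 Å at the transition state.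

How far has each bond come at this point? A word on terms: by bond order is meant the Wiberg bond order in the IAO basis, by charge the IAO charge, at B3LYP-D3(BJ)/def2-SVP. The saddle point carries O3-C5 with a bond order of 0.74 at the transition state, C7-O1 with a bond order of 0.41 and C7-O3 with a bond order of 0.52. Beside them stands C5-O1 with a bond order of 1.18. Bond by bond, O3-C5 has made 77% of its change in bond order, while C7-O1 has made 41% of its change in bond order and C7-O3 has made 50% of its change in bond order. For the two new bonds, at the transition state, C7-O1 is less advanced than O3-C5. For the path as a whole, along the path the bonds change in one stage. Across the ring, on average the three forming and breaking bonds stand at 56% of their change in bond order at the transition state. The blind forecast that the transition state would be central holds: the transition state is central.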